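`COC(=O)C[C:7]#[N+:6][S-:5].C[C:8](CC(F)(F)F)=[O:9]`

You have two bonds to make here, C7-C8 and S5-O9, and you find their atoms in this reaction: `COC(=O)C[C:7]#[N+:6][S-:5].C[C:8](CC(F)(F)F)=[O:9]>>COC(=O)C[C:7]1=[N:6][S:5][O:9][C@:8]1(C)CC(F)(F)F`. The step drawn here, read from left to right, is a 1,3-dipolar cycloaddition of a nitrile sulfide to a carbonyl group. This way round is one of two ways in which these two partners could add; calculation alone does not settle which way such partners take in an experiment.

What is the molecule on the left? Its reacting unit is the chain of C7, N6 and S5. C7 is triple-bonded to N6, N6 carries a formal positive charge, and S5, at the end of the chain, carries a formal negative charge. C7 also carries a methylene group, which in turn bears a methyl ester group. And the molecule on the right? It is a ketone, with C8 as its carbonyl carbon and O9 as its carbonyl oxygen. C8 carries a methyl group and a methylene group that ends in a trifluoromethyl group.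

Which atom meets which? The carbon end of the nitrile sulfide, C7, bonds to the carbonyl carbon C8, and this is the new bond C7-C8. The sulfur end, S5, bonds to the carbonyl oxygen O9, and this is the new bond S5-O9. Alongside these two new bonds, C8-O9 drops to a single bond, and C7-N6 goes from a triple to a double bond.

What is new in the product? You now have a five-membered ring of C7, N6, S5, O9 and C8, and N6 and S5 carry no formal charge. S5 stands between N6 and O9. C8 is a stereocentre, drawn with one configuration, and bears O9, C7, the methyl group and the trifluoroethyl arm.

The class here is one where two molecules meet at the saddle point; the barriers stand above the separated molecules, and B3LYP-D3(BJ)/def2-SVP supplied energies, geometries and harmonic frequencies, for ideal gases at 298.15 K, 1 atm each. A Gibbs free energy of activation adds to the electronic barrier the changes in zero-point energy, thermal enthalpy and, times minus the temperature, entropy. This step's barrier goes from 12.5 kcal/mol in electronic energy to 29.3 kcal/mol in free energy: by +16.8 kcal/mol. Two molecules become one unit at the saddle point, so free motion turns into vibration: the entropy term alone comes to +16.2 kcal/mol. +13.8 kcal/mol is the median correction over 52 of the class's steps, and +12.3 kcal/mol to +15.1 kcal/mol holds four in five of them; the step told here lies over that range. A margin of 1.5 kcal/mol around the electronic barrier plus 13.8 kcal/mol took in at least four in five of these steps: keep it for a further step. 12.5 kcal/mol plus 13.8 kcal/mol makes 26.3 kcal/mol; computed: 29.3 kcal/mol; the gap, 3.0 kcal/mol, lies outside the margin.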